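Student: In `[n:10]1[c:4]([n:11][n:5][c:9](-c2ccc(cc2)C(N[C@@H]2[C@H](CN(C2=O)O)C)=O)[n:7]1)C.[CH:6]1[C@H]2C[C@H](CC2)[CH:3]=1>>c1([C@@:9]23[N:7]=[N:10][C@@:4](C)([C@H:6]4[C@@H]5CC[C@H]([C@@H:3]24)C5)[N:11]=[N:5]3)ccc(C(=O)N[C@@H]2[C@H](CN(C2=O)O)C)cc1`, what has to happen to the bonds, and how high is the step?

Tutor: Two bonds have to form: C9-C3 and C4-C6. Both join the substrate to the norbornene. The drawing shows no bond lost outright; the changes in the other bonds are changes of order. As drawn, the step is a cycloaddition of an alkene to a tetrazine, as far as the bicycle that still holds nitrogen.

Start with the substrate's six-membered ring, which reads C9, N5, N11, C4, N10, N7. C9 carries the benzene ring with the amide group on it, and C4 carries a methyl group. In the norbornene, C3 and C6 are the two doubly bonded carbons, each with one hydrogen. In the product, C3-C6 turns into a single bond. N11-N5 and N7-N10 rise to double bonds, while N5-C9, C9-N7, C4-N11 and C4-N10 drop to single bonds.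

The drawing leaves several questions open. Are the two new bonds equally long at the transition state? How much bonding do they carry there? Which partner gives up charge? How high does the barrier lie, and where does the step finish? The neural network potential OrbMol v2 provided both energies and geometries. The potential stands in for ωB97M-V/def2-TZVPD. A small network trained on like steps at the potential's target DFT level corrected both geometries and energies.

Take the distances. C4-C6 at the saddle, 2.15 Å, is shorter than C9-C3, 2.19 Å. For comparison, the calculation returns C9-C3 of length 1.56 Å at the path's end and C4-C6 measuring 1.55 Å in the path's last minimum.

How much bonding goes with those distances? GFN2-xTB gave the Wiberg bond orders and the charges. The saddle point has a bond order of 0.26 for C9-C3 at the saddle and a bond order of 0.29 for C4-C6.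

What of the alkene bond on the norbornene side? The same structure shows a bond order of 1.52 for C3-C6.

And the substrate's ring? At C9 the computed structure has a bond order of 1.22 for N5-C9 and a bond order of 1.25 for C9-N7. The two nitrogen pairs show a bond order of 1.56 for N11-N5 and a bond order of 1.51 for N7-N10.

Which way does charge go between the partners? The norbornene has given up electron density at the transition state, and the substrate has taken up electron density at the transition state.

Now for the energies. Numbers mean gas-phase electronic energy, counted from the separate molecules.

How high is the step? The calculation returns an 8.5 kcal/mol barrier. A single initial conformer stands behind the barrier.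

And where does the step finish, with the bicycle that holds nitrogen? For the whole step it gives an energy of reaction of -28.7 kcal/mol between the isolated, relaxed molecules of the two sides.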